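`CC(C)/[CH:1]=[S+:8]/[O-:3].CC[C:6](C)=[CH2:2]>>CC[C@@:6]1(C)[O:3][S:8][C@H:1](C(C)C)[CH2:2]1`

`CC(C)/[CH:1]=[S+:8]/[O-:3].C[C:6](c1ncco1)=[CH2:2]>>CC(C)[C@H:1]1[S:8][O:3][C@:6](C)(c2ncco2)[CH2:2]1`

The two reactions drawn here belong to one class: read from left to right, each is a 1,3-dipolar cycloaddition of a sulfine (a thiocarbonyl oxide) to an alkene.

One group separates the two drawings: the ethyl member carries an ethyl group on C6 of the alkene, and the oxazol-2-yl member carries an oxazol-2-yl group in that spot. That heterocycle is a five-membered ring of three carbons, one nitrogen and one oxygen, attached through the carbon between its nitrogen and oxygen. The sulfine is shared: C1 bears a hydrogen and an isopropyl group and is double-bonded to S8, which has a formal positive charge and is bonded to O3, which has a formal negative charge. In both alkenes, a bare methylene end, C2, is double-bonded to C6, and C6 also bears a methyl group. Two bonds form in both members: C1-C2 joins the sulfine carbon to the methylene end, and O3-C6 joins the sulfine oxygen to the substituted alkene carbon. As drawn, no bond breaks outright: C1-S8 drops to a single bond, and C2-C6 drops to a single bond. The changed group sits directly on C6, an atom that gains a new bond. Each product is a five-membered ring of three carbons, one sulfur and one oxygen, with no formal charges. Around it, O3 is bonded to S8, S8 to C1, C1 to C2, C2 to C6, and C6 to O3.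

The two barriers have one kind of zero: the separated molecules; one set of geometries, from B3LYP-D3(BJ)/def2-SVP, serves both kinds of energy, and the harmonic frequencies come from there too; two barriers that lie 1.0 kcal/mol or less apart count as too close to call; the level and the medium stay the same throughout: B3LYP-D3(BJ)/def2-SVP, in the gas phase; the zero-point-corrected energy is the electronic energy plus the zero-point energy of the harmonic vibrations. Each member's transition state is the endo one; the exo paths are not compared here. Endo and exo go by the alkene's methyl group here, and not by the group that is varied.

The ethyl member comes to a barrier of 6.5 kcal/mol in electronic energy, the oxazol-2-yl member to one of 3.6 kcal/mol: the two lie 2.9 kcal/mol apart, and the oxazol-2-yl member has the lower barrier.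

In the zero-point-corrected energy the calculation gives 7.7 kcal/mol for the ethyl member and 4.9 kcal/mol for the oxazol-2-yl member: the oxazol-2-yl member has the lower one, by 2.8 kcal/mol.

The barriers move by +1.2 kcal/mol for the ethyl member and by +1.3 kcal/mol for the oxazol-2-yl member between electronic energy and the zero-point-corrected energy; the gap, the oxazol-2-yl member's barrier less the ethyl member's, goes from -2.9 kcal/mol to -2.8 kcal/mol: a move of 0.1 kcal/mol.

Across 436 counted pairs of 356 reactions in this class, the same change of the kind of energy moves a barrier by 1.5 kcal/mol in the median and a pair's gap by 0.1 kcal/mol, sizes without sign; eight of ten gaps move by 0.3 kcal/mol or less; among the 297 pairs with a called gap in electronic energy the order is the same in the zero-point-corrected energy for 288, the other way round for none and too close to call for 9; this pair is one of those counted.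

When a further pair of the class is taken up, the gap in electronic energy carries over to the zero-point-corrected energy as it is, within 0.3 kcal/mol in eight cases of ten; a single barrier is another matter: its median move, 1.5 kcal/mol, is at least twice the gap's, 0.1 kcal/mol; these numbers are on the change of the kind of energy alone, not on how true the harmonic treatment is.

With 0.1 kcal/mol, the move of this pair's gap lies within the 0.3 kcal/mol that eight of ten keep; the oxazol-2-yl member has the lower barrier in electronic energy and in the zero-point-corrected energy alike: the order holds.

How often such an estimate holds was counted on some computed cases of the class; for further cases it may hold less often.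

Oxidised sulfur needs a larger basis than def2-SVP. Outside that comparison, on the same geometries, the more reliable ωB97M-V/def2-TZVP gives electronic barriers of 16.9 kcal/mol for the ethyl member and 15.5 kcal/mol for the oxazol-2-yl member.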